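What changes, atom by atom, when this amine borane and this imine become the two molecules on the right?

Start with the drawing, where the groups on and next to the reacting atoms can be read off: `[BH3-:9][NH3+:5].COC(=O)C[N:3]=[C:2](C)C>>[BH2:9][NH2:5].COC(=O)C[NH:3][CH:2](C)C`. The step drawn here, read from left to right, is a transfer of two hydrogens from an amine borane to an imine.

Take the imine's groups to begin with. Its double bond joins C2 and N3. Two methyl groups sit on C2. N3 carries a methylene group, and that methylene group is bonded to the carbonyl carbon of a methyl ester. In the amine borane, B9 is bonded to N5, with a formal negative charge drawn on B9 and a formal positive charge drawn on N5. Three hydrogens sit on each of these two atoms, among them H9 on B9 and H5 on N5.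

On the right stand two other molecules. The boron-nitrogen product has two hydrogens on B9 and two on N5, and neither atom bears a formal charge as drawn. The other product is an amine: the former H5 sits on N3 and the former H9 sits on C2, which makes C2 the centre of an isopropyl group.

Two bonds are new: H5-N3 forms and H9-C2 forms. Two are gone: H5-N5 breaks and B9-H9 breaks. C2-N3 drops to a single bond.

Geometries, harmonic frequencies and energies are all computed at B3LYP-D3(BJ)/def2-SVP in the gas phase; the class is one in which two molecules become two others; each reaction energy is the difference between the separate, relaxed molecules of the two sides: what the product side has, less what the reactant side has. This step has an electronic reaction energy of -27.9 kcal/mol; with zero-point energy it stands at -26.0 kcal/mol: a correction of +1.9 kcal/mol. Zero-point energy is what vibrations hold even at absolute zero: the correction is the product side's zero-point energy less the reactant side's. Class aside, over 2,071 computed steps in which two molecules become two others, none larger than 23 non-hydrogen atoms, the correction has a median of +1.2 kcal/mol, and four in five lie between -0.2 kcal/mol and +1.8 kcal/mol; without a class to go by, the estimate is the electronic reaction energy plus 1.2 kcal/mol, give or take 1.4 kcal/mol. A step run backwards has the opposite correction, though, so that estimate holds only for steps like those counted. In this one class 127 steps are counted: median correction +1.7 kcal/mol, four fifths of them between +1.3 kcal/mol and +2.1 kcal/mol; this step's own correction lies inside that range. Knowing the class sharpens the estimate: add 1.7 kcal/mol to the electronic reaction energy of a further step to reach the one with zero-point energy, margin 0.4 kcal/mol (how far that range reaches from its median); the margins told here describe the correction's spread, not the reaction energy's accuracy. For this step the coarser estimate is -26.7 kcal/mol, the computed value -26.0 kcal/mol: 0.7 kcal/mol away, inside the coarser rule's margin of 1.4 kcal/mol. The class's rule, worked likewise: -27.9 kcal/mol plus 1.7 kcal/mol gives -26.2 kcal/mol, 0.2 kcal/mol from the computed -26.0 kcal/mol, inside the class's margin of 0.4 kcal/mol; here the class's rule comes nearer.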